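The forecaster could see the two drawn structures, the list of bonds that change, the method and the medium; it could see no energy, no length and no bond order. The reactant `C[C:8](=[O:5])[CH2:6][CH:2]=[O:3]` is an open chain in which the methylene carbon C6 links the ketone carbon C8 to the aldehyde carbon C2. The product `C[C-:8]=[O+:5][C@H:2]1[O:3][CH2:6]1` holds a three-membered ring of C2, O3 and C6, and the acetyl fragment now hangs on C2 through its oxygen O5. Three changes are needed as drawn. C8-C6 breaks. C6-O3 forms and closes the small ring. O5-C2 forms and ties the fragment to the ring. C8 keeps only its methyl group and O5 as neighbours and is drawn with a negative formal charge, next to a positive one on O5.

The forecaster reasoned that every feature of the product costs energy. It argued that a strong carbon-carbon bond would be given up for a weaker carbon-oxygen bond, that a small ring would be closed, and that a divalent carbon would be created. The methyl group and the oxygen on C8 were expected to stabilize that carbon somewhat, but the forecaster judged that this would not offset the losses. The product should therefore lie high above the reactant. From this the forecaster inferred that the transition state would look like the product. The bond between C8 and C6 was expected to be largely broken there. The bond between O5 and C2 was expected to be growing yet still stretched beyond a normal single bond, since the forecaster thought that O5 could approach C2 properly only once the ring closure had pulled the chain into place. The barrier was expected to exceed the reaction energy only by a small margin, because the forecaster held that the forming bonds would partly pay for the breaking one.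

In the calculation, the path runs in one stage, and the reacting atoms form a ring of five atoms at the saddle point. The geometry there has lengths of 1.93 Å for C6-O3 and 1.60 Å for O5-C2 and 2.39 Å for C8-C6 at the transition state. For reference, the calculation gives C8-C6 measuring 1.53 Å at the reactant end of the path, and on the other side O5-C2 measuring 1.43 Å at the product end of the path and C6-O3 measuring 1.44 Å. How far each bond has changed is a matter of bond orders; the charges are IAO charges and the bond orders are of Wiberg's kind, in the IAO basis, at B3LYP-D3(BJ)/def2-SVP. By this count O5-C2 has covered 71% of the way to its product bond order at the transition state, and C8-C6 has covered 71% of the way to its product bond order. For the ring-closing bond, C6-O3 has covered 54% of the way to its product bond order. Over the set, on average the three forming and breaking bonds stand at 65% of their change in bond order. The charge at the carbon that is left divalent can be followed as well: the calculation gives 0.39 e on C8 at the reactant end of the path and 0.05 e on C8 at the transition state.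

The energies come next, and barriers are counted from the minimum at the reactant end of the path; unless something else is named they are given in electronic energy, in the gas phase, at ωB97M-V/def2-TZVP//B3LYP-D3(BJ)/def2-SVP. For the product the calculation gives a reaction energy of 81.7 kcal/mol in electronic energy between the minima at the two ends of the path at ωB97M-V/def2-TZVP//B3LYP-D3(BJ)/def2-SVP in the gas phase. For the saddle point it gives a barrier of 112.9 kcal/mol in electronic energy above the minimum at the reactant end of the path at ωB97M-V/def2-TZVP//B3LYP-D3(BJ)/def2-SVP in the gas phase. At this level, the barrier exceeds the reaction energy by more than the small margin that the forecaster expected.

The guesses can now be taken one by one. On the place of the saddle point along the path, the blind forecast that the transition state would be late holds: the saddle point is late. On the breaking bond, the blind forecast of 2.15 Å for C8-C6 at the transition state came out 0.24 Å too short. On the bond that attaches the acetyl oxygen, the forecast of 1.85 Å for O5-C2 came out 0.25 Å too long. On the energy, the blind forecast of 68.0 kcal/mol for the barrier in electronic energy above the minimum at the reactant end of the path at ωB97M-V/def2-TZVP//B3LYP-D3(BJ)/def2-SVP in the gas phase came out 44.9 kcal/mol too low.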